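`C1N(CCC(=C1)c1ccc(F)cc1)S([N:2]1[CH2:3][CH2:5][NH:1][CH2:4][C@@H:9]1[C:6](=[O:7])NO)(=O)=O`

The ring C9-C4-N1-C5-C3-N2 is what moves here: `C1N(CCC(=C1)c1ccc(F)cc1)S([N:2]1[CH2:3][CH2:5][NH:1][CH2:4][C@@H:9]1[C:6](=[O:7])NO)(=O)=O`. No bond forms or breaks: this is a piperazine ring leaving its chair. You can read its neighbours straight off the drawing: N2 carries the sulfonyl group, C9 carries the hydroxamic acid through C6, and N1 carries H1. Both energies and geometries were taken from OrbMol v2, a neural network potential. What sits where at the start? C6 on C9 is axial and H1 on N1 is equatorial in the starting chair. The path starts from this chair, which need not be the lower one.

The forecaster began at N2, where the strongly electron-withdrawing sulfonyl group left the nitrogen flattened, and that removed some torsional cost, putting the barrier a little below that of a plain saturated ring. The axial side chain on C9 seemed a low-strain start, for it kept the hydroxamic acid carbonyl group out of the plane of that nitrogen and away from the sulfonyl oxygens. Leaving the chair, the forecaster reasoned, swung this side chain towards a pseudo-equatorial or flagpole-like place and brought back part of the clash. A weak internal contact from the hydroxamic acid hydrogen to a sulfonyl oxygen or to N1 suffered during the passage, yet it could partly reform in the twist-boat and offset some of the cost. H1 was judged too small to count for much, although the easy inversion of N1 gave the path some relief. The forecaster settled on a barrier somewhat under the usual figure, with the twist-boat a moderate step above the chair.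

What did the calculation find? The two minima are a chair and a twist-boat. C6-C9 turns as well on the way. The total of the bond angles around N1 moves from about 335° through 344° at the saddle to about 330°. At the saddle point the sum of the three bond angles at N2 comes to 359°; it is about 360° in the chair and about 360° in the twist-boat. The potential mimics ωB97M-V in def2-TZVPD. Now turn to the energies. Numbers mean gas-phase electronic energy, counted from the starting minimum. The passage meets a 12.3 kcal/mol barrier. The path started from a single starting conformer. How did the forecast fare? For the barrier the forecast stood at 9.5 kcal/mol, 2.8 kcal/mol too low. Where does the path end? The end lies 5.1 kcal/mol above the start. The twist-boat holds a return barrier of 7.2 kcal/mol. The guess for end minus start, 5.0 kcal/mol, lay 0.1 kcal/mol too low. This is the first leg of a ring inversion; the way on to the other chair was not computed.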